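Student: Which bonds have to be made and broken in `C[N+:1]([CH-:7][C:9](F)=[CH2:5])=[CH2:3]>>C[N:1]1[CH:7]=[C:9](F)[CH2:5][CH2:3]1`?

Tutor: C3-C5 is the one new bond. Broken are only the second bonds of two double bonds: N1-C3 drops to a single bond, and C9-C5 drops to a single bond. C7-C9 rises to a double bond. As drawn, from left to right, this step is a 1,5-electrocyclisation of a C-vinyl azomethine ylide. On the left stands an open chain, neutral overall, with formal charges on neighbouring atoms: plus on N1, minus on C7. N1 carries a methyl group, is double-bonded to the methylene end C3 and is single-bonded to C7. C7 bears one hydrogen and is bonded to C9, which carries the fluorine and is double-bonded to the methylene end C5. On the right stands a five-membered ring, N1, C7, C9, C5 and C3 in that order, with no formal charges. The new bond joins two methylene carbons. All energies are electronic energies in the gas phase; the geometries come from B3LYP-D3(BJ)/def2-SVP and stay the same at both levels; each reaction energy is taken between the reactant and the product, each at its lowest located minimum. From M06-2X/def2-TZVP to ωB97M-V/def2-TZVP this step's reaction energy goes from -34.6 kcal/mol to -37.9 kcal/mol: a shift of -3.3 kcal/mol. Among the 124 steps counted for this class, the median shift is -3.5 kcal/mol and eight of ten fall between -4.4 kcal/mol and -2.1 kcal/mol; this step is among those counted and lies inside that span. For a further step in this class, take 3.5 kcal/mol off the value at M06-2X/def2-TZVP, and the result estimates its reaction energy at ωB97M-V/def2-TZVP, usually to within 1.4 kcal/mol (how far the span above reaches from its median); the margin tells how well the one level can stand in for the other in this class, not how accurate either is. On this step: -34.6 kcal/mol less 3.5 kcal/mol gives -38.1 kcal/mol, against -37.9 kcal/mol at ωB97M-V/def2-TZVP, a gap of 0.2 kcal/mol, inside the margin.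

How often such an estimate holds was counted on some computed cases of the class; for further cases it may hold less often.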